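What the forecaster could see was the pair of drawn structures, the set of bonds that change, and the method to be applied; what it could not see was any computed energy, distance or bond order. The reactant `Br[C:3](=[CH2:7])[CH2:8][CH2:2][C:6](Br)=[CH2:9]` is a chain of six carbons, C7, C3, C8, C2, C6 and C9, with a bromine on C3 and another on C6. In the drawn reaction C7-C9 forms and C8-C2 breaks. C3-C8 rises to a double bond and C2-C6 rises to a double bond, while C7-C3 drops to a single bond and C6-C9 drops to a single bond. The product `Br[C:3]([CH2:7][CH2:9][C:6](Br)=[CH2:2])=[CH2:8]` is the same compound with its labels permuted, which anyone can verify from the plain structure `C=C(Br)CCC(=C)Br`.

The forecaster reasoned that a step whose two ends are one and the same compound should have its saddle point at the midpoint of the path. It reasoned further that the forming and the breaking bond should then have identical lengths, so that the transition state would be central. On the size of those lengths, the forecaster argued that bromine on the middle carbon of each three-carbon unit could stabilise radical character there. In the forecaster's view that would pull the ring of reacting atoms into a tighter arrangement than in the unsubstituted chain, and the partial bonds would contract accordingly. The forecaster judged bromine to be only a moderate stabiliser of this kind, and it thought the contraction would be correspondingly limited. The forecaster expected the same effect to bring the barrier somewhat below that of the plain hexadiene.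

Geometry comes before energy. In the optimised saddle point the reacting atoms form a ring of six atoms in a chair shape, and the structure carries a single imaginary frequency of 407i cm-1. The forming bond is the natural starting point, and the calculation places C7-C9 at 1.80 Å at the transition state. The forecast of 1.93 Å for C7-C9 was 0.13 Å too long, which counts as a hit. Its counterpart on the opposite side of the ring starts as C8-C2 at 1.54 Å at the reactant end of the path, and the saddle point has C8-C2 at 1.80 Å at the transition state. For this breaking bond, the forecast of 1.93 Å for C8-C2 was 0.13 Å too long, which counts as a hit. In the motion along the imaginary mode, C7-C9 makes up 50% of the stretching of the two forming and breaking bonds in the imaginary mode.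

How far the bonding has changed at this point is a separate question from distance, and it needs a definition: by bond order is meant the Wiberg bond order in the IAO basis, by charge the IAO charge, at B3LYP-D3(BJ)/def2-SVP. The two partial bonds show a bond order of 0.66 for C7-C9 at the transition state and a bond order of 0.66 for C8-C2. The four bonds of the two three-carbon units can be read pairwise: the computed values are a bond order of 1.32 for C3-C8 and a bond order of 1.32 for C7-C3. Expressed as progress, on average the two forming and breaking bonds stand at 50% of their change in bond order. Concerning the place of the saddle point along the path, the blind forecast that the transition state would be central holds: this is a central transition state.

The charges on the terminal carbon can be set side by side as well: the analysis assigns a charge of -0.30 e on C7 at the reactant end of the path and a charge of -0.25 e on C7 at the transition state.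

The energies remain, and a convention has to be fixed beforehand: energies are given in electronic energy at ωB97M-V/def2-TZVP//B3LYP-D3(BJ)/def2-SVP in the gas phase, unless something else is named, and a barrier is counted from the minimum at the reactant end of the path. Between the two ends the computation returns a reaction energy of 0.0 kcal/mol in electronic energy between the minima at the two ends of the path at ωB97M-V/def2-TZVP//B3LYP-D3(BJ)/def2-SVP in the gas phase. The climb to the chair saddle point comes out as a barrier of 34.6 kcal/mol in electronic energy above the minimum at the reactant end of the path at ωB97M-V/def2-TZVP//B3LYP-D3(BJ)/def2-SVP in the gas phase. The blind forecast of 30.0 kcal/mol for the barrier in electronic energy above the minimum at the reactant end of the path at ωB97M-V/def2-TZVP//B3LYP-D3(BJ)/def2-SVP in the gas phase was 4.6 kcal/mol too low.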